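`C/[CH:1]=[CH:3]\N[C:8](N)(O)[CH:2]=O`

Which bonds have to be made and broken among C8, C3, C1 and C2 in this step, `C/[CH:1]=[CH:3]\N[C:8](N)(O)[CH:2]=O>>C[CH:1]([CH:2]=O)[CH:3]1N[C:8]1(N)O`? By its class are meant the steps of two public data sets, computed anew, that share its pattern of bonds formed, broken and changed in order between the same elements.

Start with the reactant, an open chain. At one end you see a methyl group on C1, and C1 is joined to C3 by a double bond, with the methyl group and the nitrogen on C3 drawn cis across it. Each of these two alkene carbons carries one hydrogen. That nitrogen bears one hydrogen as well, and it links C3 to C8. What does C8 hold? Four groups: the linking nitrogen, an amino group, a hydroxyl group and the formyl carbon C2.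

Now read across the arrow. One molecule goes in and one comes out, and you can count the same atoms on each side, so reactant and product are isomers. C8-C2 breaks, which takes the formyl group off C8. C2-C1 forms, and C3-C1 drops to a single bond. C8-C3 forms as well. These four carbons are the reacting atoms, and at the saddle point they form a ring of four atoms.

What is new in the product? It has a three-membered ring made of C3, C8 and the nitrogen, and C1 is now a saturated carbon bearing the methyl group, the formyl group, C3 and one hydrogen. On the ring, C8 bears the amino and hydroxyl groups, and the ring nitrogen bears its hydrogen.

Both barriers are electronic energies in the gas phase, counted from the minimum at the reactant end of the path, on geometries from B3LYP-D3(BJ)/def2-SVP. -2.0 kcal/mol: by so much this step's barrier moves from B3LYP/def2-SVP, 71.7 kcal/mol, to B3LYP-D3(BJ)/def2-SVP, 69.7 kcal/mol. For that change the class's median is -0.5 kcal/mol over 256 steps computed alike; eight of ten lie between -1.8 kcal/mol and +0.2 kcal/mol; this step lies under the lower end of that span. The class's median move, -0.5 kcal/mol, is small: what counts on a next step of this class computed alike is the allowance: the barrier at B3LYP/def2-SVP with the median added came within 1.3 kcal/mol of the barrier at B3LYP-D3(BJ)/def2-SVP in eight of ten or more of these steps. This step's own sum, 71.2 kcal/mol, misses its barrier at B3LYP-D3(BJ)/def2-SVP by 1.5 kcal/mol: more than the allowance; with nothing added the two barriers lie 2.0 kcal/mol apart; this step is one of the 256 steps counted.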